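Start with what stands on the reacting atoms as drawn, and keep both sides of the step in view: `C[C@@H:5](CO)[C:3]#[N:9]>>C[C@@H:5](CO)[N+:9]#[C-:3]`. A carbon-nitrogen bond forms and a carbon-carbon bond breaks: this pattern the step shares with the other members of its class, steps that start from one molecule, all from two public data sets, all recomputed at one level. In the steps of one class the same bonds change and the same ones share an atom; the members have at most 10 non-hydrogen atoms.

Which atoms do you look at here? C5 is a carbon with four different neighbours: a hydrogen, a methyl group, a hydroxymethyl group and C3. C3 is the carbon of a cyano group, and its triple bond runs to N9, the terminal atom of that group, which has no other neighbour in the reactant. The hydroxyl oxygen stands on the carbon next to C5. The reactant is a single open-chain molecule with no ring and no formal charge.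

What has to change between left and right? Compare the neighbours of C5 on the two sides. On the left its fourth neighbour is C3, and on the right it is N9. C5-C3 breaks and C5-N9 forms, in the same step, and both of these bonds share C5. The product has the same atoms as the reactant, now with an isocyano group on C5. Through the new C5-N9 bond, N9 is the linking atom and bears a formal positive charge. C3 is the terminal atom, with N9 as its only neighbour, and bears a formal negative charge.

The two barriers told here count from the minimum at the reactant end of the path; in this class one molecule passes through the saddle point; all at B3LYP-D3(BJ)/def2-SVP, geometries and harmonic frequencies too, as an ideal gas at 298.15 K and 1 atm. Zero-point energy, thermal enthalpy and entropy all change on the way up; the first two changes, and minus the temperature times the third, make the electronic barrier a free energy of activation. In free energy the barrier of this step reads 61.0 kcal/mol, in electronic energy 63.1 kcal/mol: they differ by the correction, -2.1 kcal/mol. One molecule keeps its translation and nearly all its rotation: the entropy term alone comes to -0.2 kcal/mol. Four in five of 250 counted steps of the class show a correction from -3.3 kcal/mol to -1.3 kcal/mol, median -2.0 kcal/mol; this step's correction lies inside that range. To estimate a further step of this class, take 2.0 kcal/mol off its electronic barrier and expect to be within 1.3 kcal/mol, as for at least four in five counted steps. Tried on this step: 63.1 kcal/mol with 2.0 kcal/mol taken off comes to 61.1 kcal/mol; the calculation gives 61.0 kcal/mol: 0.1 kcal/mol off, inside the margin.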